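`C1OC[CH:2]1[C:13]#[N:1]>>C1OC[CH:2]1[N+:1]#[C-:13]` is the first reaction of the pair, and `C=C(C)[C:7](C[CH2:9][OH:8])=[O:3]>>C=C(C)[CH:7](C[CH:9]=[O:8])[OH:3]` is the second reaction. Each arrow leads from one molecule with no net charge to another with the same atoms in a new arrangement. The first drawing holds a ring of four atoms, the second an open chain of heavy atoms with a branch at one end.

The first reaction starts from `[N:1]#[C:13][CH:2]1COC1`, a nitrile built on an oxetane. The ring holds three carbons and one oxygen. Two of the ring carbons are methylene groups, one on each side of the oxygen. The third, C2, stands opposite the oxygen and carries one hydrogen and the cyano group. Within the cyano group, C13 is the atom bonded to C2, and N1 is the outer atom, joined to C13 by a triple bond. Two bonds change, and both meet at C2. C13-C2 breaks, and N1-C2 forms in the same step. The cyano group has turned end for end on its ring carbon: the atom once bound to the ring is now the outer atom, and the atom once outer is now bound to the ring. The triple bond between the two atoms is drawn on both sides of the arrow. None of the ring bonds stands among those that change. The five bonds to hydrogen, four on the methylene groups and one on C2, are also drawn alike on both sides. What stands at the end is `[C-:13]#[N+:1][CH:2]1COC1`, an isocyanide on the same oxetane. It carries a formal positive charge on N1 and a formal negative charge on C13, two charges that cancel. What is new, then, is a bond from the ring carbon to nitrogen where a bond from the ring carbon to carbon stood, and a pair of formal charges that the nitrile lacks. Each barrier is counted from the minimum at the reactant end of the path; all stand at ωB97M-V/def2-TZVP on geometries from B3LYP-D3(BJ)/def2-SVP in the gas phase. Temperature 298.15 K; zero-point and thermal terms from a frequency calculation at B3LYP-D3(BJ)/def2-SVP. The barrier of the first reaction, kind by kind, in kcal/mol: 58.6 (electronic energy), 56.7 (with zero-point energy), 56.6 (enthalpy), 56.8 (free energy, harmonic, 1 atm), 56.8 (free energy, low modes after Grimme, 1 M).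

The second reaction starts from `C=C(C)[C:7](=[O:3])C[CH2:9][OH:8]`, an open chain with a ketone near one end and a primary alcohol at the other. C7 is the ketone carbon, double-bonded to O3. On one side it carries an isopropenyl group, with its carbon-carbon double bond and its methyl group; on the other side it carries a methylene group. That methylene group leads on to C9, which bears two hydrogens, one of them H9, and the hydroxyl group made up of O8 and H8. Counted off the drawing, the molecule has ten bonds to hydrogen: two at the end of the double bond, three in the methyl group, two in the methylene group between C7 and C9, two at C9 and one at O8. Two hydrogens change places. H9 passes from C9 to C7, and H8 passes from O8 to O3. C9-H9 breaks and C7-H9 forms; O8-H8 breaks and O3-H8 forms. Two bonds between heavy atoms change their order as drawn: C9-O8 rises to a double bond, and C7-O3 drops to a single bond. The reacting atoms form a ring of six atoms at the saddle point, made up of C7, H9, C9, O8, H8 and O3. The product is `C=C(C)[CH:7]([OH:3])C[CH:9]=[O:8]`, with an aldehyde at C9 and a secondary alcohol at C7. The carbonyl group now sits at C9 and the hydroxyl group at C7, while the isopropenyl group and the methylene group between the two carbons are drawn as they were. The second reaction's barrier in kcal/mol: electronic energy 59.8; with zero-point energy 54.9; enthalpy 54.2; free energy (harmonic, 1 atm) 56.0; free energy (low modes after Grimme, 1 M) 55.6.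

Each of the two drawings holds a single structure on either side of its arrow. Moving the standard state from 1 atm to 1 M leaves both free-energy barriers as they are: in each reaction one species goes in and one saddle point comes out. What is left of the last step once the standard state is set aside, about -0.1 in the first reaction and about -0.4 kcal/mol in the second, is the low modes' treatment after Grimme.

Read off the drawings, both reactions are rearrangements within one molecule, and both hold oxygen. The first reaction has its ring of four atoms on both sides and a nitrogen in its cyano group. The second reaction has a carbon-carbon double bond and a ketone, and its chain stays open on both sides. The first reaction changes two bonds. Both meet at one atom, C2, and neither of them reaches a hydrogen. The second reaction changes six bonds. Four of them end at H9 or H8, and C9-O8 and C7-O3 lie between heavy atoms. Oxygen in the first reaction sits in the ring, outside the bonds that change; both oxygens of the second reaction are reacting atoms. Every atom of the second reaction is drawn without a formal charge, and a pair of formal charges appears on the right side of the first reaction. Set side by side, in the second reaction a hydrogen is among the atoms whose bonds form or break, in the first reaction none is; both start from one molecule and end as one; the two are paired because their electronic barriers lie within 5.0 kcal/mol, their heavy atoms within three, they share no molecule and are not of one class. The second reaction's barrier is the higher by 1.2 kcal/mol in electronic energy and the lower by 1.2 kcal/mol in free energy (low modes after Grimme, 1 M): the two have changed places. Zero-point energy gives +3.0, the step to enthalpy +0.6, the step to free energy -1.6 and the last step +0.4 kcal/mol to the first reaction's barrier less the second's: in sum +2.4 kcal/mol, from -1.2 kcal/mol in electronic energy to +1.2 kcal/mol in free energy (low modes after Grimme, 1 M); a plus raises the first reaction's barrier against the second's. The largest of the four parts is that of zero-point energy; that step leads in 74 of every 100 pairs of this kind (a hydrogen at the changing bonds in one reaction alone; both from one molecule to one) drawn as this one is, computed alike, in which one step leads at all; the parts of zero-point energy and of the step to free energy have opposite signs. Adding zero-point energy moves the second reaction's barrier by -4.9 and the first reaction's by -1.9 kcal/mol: the second reaction's step is the lower by 3.0 kcal/mol.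

C9-H9 sits in the second reaction on the carbon at the end of the chain, the one that carries O8, with a methylene group between that carbon and C7. In the calculation, the first reaction has five modes above 2,500 cm-1 in the reactant and five at the saddle point; the second has ten and eight; in both the first count equals the number of bonds to hydrogen atoms; in the second reaction two bonds to hydrogen break, C9-H9 and O8-H8, and two such modes are missing at the saddle point; in the first reaction none breaks and none is missing. Taking the bonds to hydrogen apart from everything else, the modes above 2,500 cm-1 move the first reaction's barrier by +0.2 and the second's by -9.6 kcal/mol: the second reaction's part is the lower by 9.8 kcal/mol; all other modes together move the first's by -2.1 and the second's by +4.7 kcal/mol. With the oxetane nitrile beside the hydroxy ketone, the zero-point step is the lower where a hydrogen is among the atoms whose bonds form or break, as in 79 of 100 pairs of this kind; here every pair of the kind is counted, whichever step leads, and only the two zero-point steps are compared. The modes above 2,500 cm-1 are the stretches of the bonds to hydrogen; in the second reaction the two bonds to hydrogen that break have no such stretch at the saddle point, and these stretches' zero-point energy comes off the barrier; all other modes together take back 6.8 kcal/mol of the 9.8 kcal/mol that the modes above 2,500 cm-1 put between the two zero-point steps.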